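`O=[C:1]1[CH2:4][CH:2]=[C:5](Cl)[C@H:9](c2ccccc2)[O:6]1`

Two bonds have to break, C4-C1 and C9-O6, and no bond forms between atoms that are apart in the reactant. The remaining changes are changes of order within the ring: C4-C2 rises to a double bond, C5-C9 rises to a double bond, O6-C1 rises to a double bond, and C2-C5 drops to a single bond. The whole reaction, with labels on the reacting atoms, is `O=[C:1]1[CH2:4][CH:2]=[C:5](Cl)[C@H:9](c2ccccc2)[O:6]1>>O=[C:1]=[O:6].Cl/[C:5]([CH:2]=[CH2:4])=[CH:9]/c1ccccc1`. The starting material `O=C1CC=C(Cl)[C@H](c2ccccc2)O1` is a six-membered cyclic ester, and its labelled form is `O=[C:1]1[CH2:4][CH:2]=[C:5](Cl)[C@H:9](c2ccccc2)[O:6]1`. Going round the ring from the carbonyl carbon C1, one meets the methylene carbon C4, the alkene carbon C2 with its one hydrogen, the second alkene carbon C5, the saturated carbon C9 and the ring oxygen O6, which is joined back to C1. The carbonyl oxygen on C1 carries no label and stays on C1. C5 bears a chlorine atom. Its neighbour C9 bears a phenyl group and one hydrogen, and it is the one stereocentre of the reactant. Two molecules come out of the ring. The first, `O=[C:1]=[O:6]`, is carbon dioxide, built from C1, O6 and the carbonyl oxygen. The second, `[CH2:4]=[CH:2]/[C:5](Cl)=[CH:9]\c1ccccc1`, is an open-chain diene with the carbon chain C4, C2, C5, C9. In it C4 is the terminal methylene end, C2 keeps its one hydrogen, C5 keeps the chlorine atom at an inner position of the chain, and C9 keeps the phenyl group and its hydrogen at the other end. Of the six ring atoms, two leave in carbon dioxide and four stay in the diene. The stereocentre of the reactant gives way to a stereogenic double bond between the chlorine-bearing and the phenyl-bearing carbons, drawn with the chlorine atom and the phenyl group on opposite sides. For this reaction's class there is a card, counted over 53 reactions that we computed ourselves; as drawn, each is a retro-hetero-Diels-Alder loss of carbon dioxide from a 3,6-dihydro-2-pyranone to a diene, and each has a path that joins its two ends; all of them are computed here along the path that forms the new stereogenic double bond in the (E) form, and start from a 3,6-dihydro-2-pyranone with groups at position 6 and on the double bond. At ωB97M-V/def2-TZVP//B3LYP-D3(BJ)/def2-SVP in the gas phase, all energies are electronic; a barrier counts from the minimum at the reactant end of the path. The card's barriers have a median of 40.6 kcal/mol; eight of ten lie between 36.3 kcal/mol and 50.2 kcal/mol. How far such an estimate carries, the members show: left out in turn and given the median of the others, they are missed by 4.9 kcal/mol on the mean; for 21% of them the estimate lies within two kcal/mol. Made without this reaction, the estimate is 40.5 kcal/mol. The calculation gives a barrier of 47.5 kcal/mol. This barrier lies inside the span in which eight of ten of the card's barriers lie. The estimate is 7.0 kcal/mol too low; this miss is larger than the card's mean error, 4.9 kcal/mol. At the saddle point, C4-C1: between 1.69 Å and 1.81 Å in eight of ten of the card's reactions, 1.74 Å by the card's estimate, 1.78 Å in the calculation; C9-O6: between 2.20 Å and 2.26 Å in eight of ten of the card's reactions, 2.23 Å by the card's estimate, 2.25 Å in the calculation. Judged by how far the bond changes have come, the transition state is central.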